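Bonds to make and break, reading the labels in `C[Si](C)(C)O[C:4]1=[C:6](C)[CH2:7][S:3](=O)(=O)[CH2:9]1>>C[Si](C)(C)O[C:4]([C:6](C)=[CH2:7])=[CH2:9].O=[S:3]=O`: C9-S3 and C7-S3 break, and no pair of atoms that starts unbonded ends up bonded. The rest of the change lies in bond order among the carbons. C9-C4 rises to a double bond. C6-C7 rises to a double bond. C4-C6 drops to a single bond.

The step drawn here, read from left to right, is a cheletropic loss of sulfur dioxide from a 3-sulfolene to a diene.

Now the structures, atom by atom. The reactant is a five-membered ring of four carbons and one sulfur. Going round it by label, S3 is bonded to C9, C9 to C4, C4 to C6, C6 to C7, and C7 back to S3. The one carbon-carbon double bond drawn in the ring is C4-C6. S3 carries two oxygens, each drawn with a double bond, in addition to its two ring carbons. C7 and C9 are both methylene carbons, each with two hydrogens and each bonded directly to S3. C4 bears a trimethylsilyloxy group, attached through its oxygen, and C6 bears a methyl group. The two methylene carbons therefore have different neighbours: C9 stands next to the carbon with the trimethylsilyloxy group, and C7 stands next to the carbon with the methyl group.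

On the product side, S3 leaves with its two oxygens as sulfur dioxide and takes no carbon with it. What remains is an open chain of four carbons, running C9, C4, C6, C7. C9 and C7 are now its terminal methylene ends, and C4 and C6 are its inner carbons. Read along that chain, the drawn product has a double bond at each end, C9-C4 and C6-C7, joined by the single bond C4-C6. C4 keeps its trimethylsilyloxy group and C6 keeps its methyl group. Every hydrogen stays on the carbon that held it in the reactant. The silicon and its three methyl groups take no part in the bond changes, and no formal charge is drawn on any species.

How far a bond has come means the share that it has made of its change in Wiberg bond order between the path's two ends; energies are electronic, at B3LYP-D3(BJ)/def2-SVP, in the gas phase, counted from the minimum at the reactant end of the path. 19.0 kcal/mol up to the saddle point, -2.3 kcal/mol from end to end of the path. At the saddle point C9-S3 measures 2.05 Å (bond order 0.53) and C7-S3 measures 2.37 Å (bond order 0.33). There the two breaking bonds have come 46% of their way on the mean; in its class, 408 steps computed alike, the median is 54% and eight of ten lie between 50% and 58%: this step lies under the lower end of that span. Of these steps the half with a reaction energy of +1.1 kcal/mol or under has its saddle points at a median of 54%, the other half at 55%: within a point of each other: in this class the two halves do not part; this step is of the half with the lower reaction energies. Beside two other classes computed alike, from the most downhill on, each with its median reaction energy and the median of how far the bonds have come at its saddle points: 166 steps of the kind a 1,3-dipolar cycloaddition of a nitrile ylide to an alkene: -61.9 kcal/mol, 23%; 195 steps of the kind a rearrangement of an isocyanide to a nitrile: -19.3 kcal/mol, 61%; this step's own class, 408 steps: +1.1 kcal/mol, 54%. On a next step of this step's class allow for 4 points to either side of the class's median: eight of ten or more of its steps lie within that. With the geometries unchanged, a better level, ωB97M-V/def2-TZVP, gives this step a barrier of 33.0 kcal/mol. For steps much like this one ωB97M-V/def2-TZVP puts the reaction energy about 16 kcal/mol higher than B3LYP-D3(BJ)/def2-SVP does, which would make it about +14 kcal/mol for this step. In electronic energy the step is therefore uphill, not downhill. At ωB97M-V/def2-TZVP the median reaction energy for this step's class would be about +14 kcal/mol in place of +1.1 kcal/mol. At ωB97M-V/def2-TZVP the median reaction energy for the 1,3-dipolar cycloaddition of a nitrile ylide to an alkene would be about -70 kcal/mol in place of -61.9 kcal/mol.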